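`C[C:6](=[CH2:7])[C:9](F)=[CH2:1].C[CH:4]=[O:3]`

On seeing the two structures, the forecaster thought of a ring closure in which a four-carbon diene adds across the carbonyl group of an aldehyde. The forecaster reasoned that no acid or catalyst is there to help the aldehyde along. It reasoned that the diene would be a weak nucleophile, and it expected the climb to be costlier than for an all-carbon case with an activated alkene.

For the two new bonds the forecaster argued from polarity. It thought of the carbonyl carbon C4 as the electrophilic end of the aldehyde. The forecaster assumed that the fluorine on C9 would feed lone-pair density into the diene, so that C1 next door should be the nucleophilic terminus. The bond C1-C4 was expected to be the tighter contact at the saddle point. The forecaster judged the oxygen to be the less reactive end, and it expected C7-O3 to stay clearly longer there. The forecaster pictured one bond some way made and the other only starting, and it assumed that the reaction would release a moderate amount of heat. From these two thoughts the forecaster concluded that the transition state should be central on the path.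

Now the structures as drawn, and then the computed result. To fix the names, partner A is `[CH2:7]=[C:6](C)[C:9](=[CH2:1])F`, which bears C1, C6, C7 and C9, and partner B is `C[CH:4]=[O:3]`, which bears O3 and C4. In partner A the methyl group sits on C6 and the fluorine on C9, and the two methylene ends are C1 and C7. In partner B the carbon C4 carries a methyl group and a hydrogen. C1-C4 forms and C7-O3 forms, which gives a six-membered ring holding one oxygen, `C[C:6]1=[C:9](F)[CH2:1][C@H:4](C)[O:3][CH2:7]1`. Within the old diene, C9-C6 rises to a double bond. C1-C9 drops to a single bond, C6-C7 drops to a single bond, and the carbonyl bond C4-O3 drops to a single bond as well. The reacting atoms form a ring of six at the saddle point, in the endo arrangement.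

The geometry comes up for inspection at this point. The optimised saddle point has C1-C4 at 2.01 Å at the transition state. On this carbon-carbon contact, the forecast of 2.05 Å for C1-C4 was 0.04 Å too long, which counts as a hit. The other new contact is the one to oxygen, and the same structure shows C7-O3 at 2.05 Å. The forecast of 2.45 Å for C7-O3 was 0.40 Å too long. For scale, the finished ring has C1-C4 at 1.54 Å at the product end of the path and C7-O3 at 1.41 Å.

How far have the bonds come at that point? A word on terms: by bond order is meant the Wiberg bond order in the IAO basis, by charge the IAO charge, at B3LYP-D3(BJ)/def2-SVP. In the calculation, C1-C4 stands at 49% of its change in bond order at the transition state, and C7-O3 stands at 35% of its change in bond order. Counting both, on average the two forming bonds stand at 42% of their change in bond order. The bonds of the old diene and the carbonyl group can be read the same way: the saddle point carries a bond order of 1.34 for C9-C6, a bond order of 1.36 for C1-C9 and a bond order of 1.47 for C6-C7. The carbonyl bond stands with a bond order of 1.43 for C4-O3. Some charge has also moved between the two molecules, since partner A has given up 0.19 e of charge at the transition state. As to where the saddle point lies on the path, the blind forecast that the transition state would be central holds: the transition state is central. Regarding the course of the path, along the path the bonds change in one stage.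

That leaves the energies, which a chemist planning this ring closure will ask about. For what follows, energies are given in enthalpy at ωB97M-V/def2-TZVP//B3LYP-D3(BJ)/def2-SVP in the gas phase, unless something else is named, and a barrier is counted from the separated molecules. Across the whole step the calculation finds a -23.6 kcal/mol reaction energy in enthalpy between the separate, relaxed molecules of the two sides at ωB97M-V/def2-TZVP//B3LYP-D3(BJ)/def2-SVP in the gas phase. The cost of bending the two molecules into shape is split unevenly, because the electronic distortion energy of partner B at B3LYP-D3(BJ)/def2-SVP in the gas phase, 14.9 kcal/mol, is smaller than that of partner A, 26.2 kcal/mol. Against that cost stands an electronic interaction energy of -20.8 kcal/mol between the two distorted partners at the transition state at B3LYP-D3(BJ)/def2-SVP in the gas phase. The climb itself comes out as a 27.1 kcal/mol barrier in enthalpy above the separated molecules at ωB97M-V/def2-TZVP//B3LYP-D3(BJ)/def2-SVP in the gas phase. For this last item, the blind forecast of 27.0 kcal/mol for the barrier in enthalpy above the separated molecules at ωB97M-V/def2-TZVP//B3LYP-D3(BJ)/def2-SVP in the gas phase was 0.1 kcal/mol too low, which counts as a hit.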